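The bonds to make and break in `CC(=O)N(C)[C@@H:7](C)[C:8](=O)[N:6]=[N+:3]=[N-:1]>>CC(=O)N(C)[C@@H:7](C)[N:6]=[C:8]=O.[N:3]#[N:1]`: C7-N6 forms, C7-C8 breaks and N6-N3 breaks. As drawn, from left to right, this step is a Curtius rearrangement.

Left side. The reactant `CC(=O)N(C)[C@@H:7](C)[C:8](=O)[N:6]=[N+:3]=[N-:1]` is an acyl azide. C8 is a carbonyl carbon: it carries its oxygen by a double bond and has single bonds to C7 and to N6. From N6 the azide chain runs on through N3 to N1. As drawn, N6 and N3 share a double bond, N3 and N1 share a double bond, N3 carries the formal plus charge and N1 the formal minus charge.

Right side, two molecules. One is the isocyanate `CC(=O)N(C)[C@@H](C)N=C=O`, the other is dinitrogen, `[N:3]#[N:1]`, made of N3 and N1 alone.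

Now the bookkeeping, atom by atom, all of it in the same step. C7-N6 forms. C7-C8 breaks, so C7 changes its partner from C8 to N6. N6-N3 breaks, and that frees N3 and N1 as a separate molecule. C8-N6 rises to a double bond, which gives the isocyanate unit of N6, C8 and the oxygen. N3-N1 rises to a triple bond. Count for my own later use: one bond forms, two break, two change order, and the two formal charges of the azide are gone on the right.

What sits on the reacting atoms. C7 is the atom that shifts, and it is a stereocentre, drawn with a defined configuration on both sides. It carries one hydrogen, one methyl group and an amide nitrogen. That nitrogen has no label and takes no part in the bond changes; it bears a methyl group and an acetyl group, whose carbonyl carbon stands two bonds away from C7. C8 has no substituent beyond C7, N6 and its oxygen. N6 carries no substituent of its own: its neighbours are C8 and N3 on the left, C7 and C8 on the right. N3 and N1 carry nothing else either. The hydrogen, the methyl group and the amide nitrogen all stay on C7 on the right side.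

Energies are electronic, at B3LYP-D3(BJ)/def2-SVP in the gas phase, counted from the minimum at the reactant end of the path; how far a bond has come means the share made of its change in Wiberg bond order between the path's two ends. The step has a barrier of 32.0 kcal/mol and a reaction energy of -49.6 kcal/mol. At the saddle point C7-N6 measures 2.27 Å (bond order 0.11), C7-C8 measures 1.64 Å (bond order 0.73) and N6-N3 measures 1.73 Å (bond order 0.55). There the three forming and breaking bonds have come 31% of their way on the mean; in its class, 165 steps computed alike, the median is 35% and eight of ten lie between 33% and 36%: this step lies under the lower end of that span. Cut in two at their median reaction energy, -47.7 kcal/mol, these steps stand so: the more downhill half has its saddle points at a median of 35%, the other half at 35%: within a point of each other: in this class the two halves do not part; this step is of the more downhill half. Three classes computed alike, in the order of their median reaction energies, each with that median and with the median of how far the bonds have come at its saddle points: this step's own class, 165 steps: -47.7 kcal/mol, 35%; 90 steps of the kind a Wolff rearrangement: -23.2 kcal/mol, 40%; 34 steps of the kind a Nazarov cyclisation: -2.8 kcal/mol, 45%. In this step's class the bonds have come within 2 points of the class's median in eight of ten or more of the steps: so much to allow for on a next step of the class. On the same geometries the more reliable ωB97M-V/def2-TZVP gives this step a barrier of 26.8 kcal/mol and a reaction energy of -58.2 kcal/mol. At ωB97M-V/def2-TZVP the median reaction energy for this step's class would be about -56 kcal/mol in place of -47.7 kcal/mol. At ωB97M-V/def2-TZVP the median reaction energy for the Wolff rearrangement would be about -33 kcal/mol in place of -23.2 kcal/mol.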